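Bonds to track in `CO/[C:3](=[N:7]\C)[N-:6][N+:8]#[C:2]c1cccc(F)c1>>CO[c:3]1[n:7](C)[c:2](-c2cccc(F)c2)[n:8][n:6]1`: C2-N7 forms, it is the one new bond as drawn, and no bond breaks. C3-N7 drops to a single bond and N6-C3 gains double-bond character, while C2-N8, drawn triple on the left, ends up as a ring bond. On the left, N6 carries the formal negative charge and N8 the formal positive one. C3 bears the methoxy group, N7 the methyl group and C2 the fluorophenyl ring. The product is drawn with a five-membered ring and no formal charges.

The step drawn here, read from left to right, is a ring closure of an N-imidoyl nitrile imine to a 4H-1,2,4-triazole.

Open questions for later me: how high is the saddle point above the reactant? Does that figure stay put when the kind of energy changes? What happens when the method changes on the same structures, and what happens in a continuum solvent? Where does the step end up?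

Convention for these notes: unless something else is named, an energy here is an electronic energy at ωB97M-V/def2-TZVP on geometries from B3LYP-D3(BJ)/def2-SVP in the gas phase and a barrier is counted from the reactant at its lowest located minimum. For the closure, the calculation finds a 4.7 kcal/mol barrier in electronic energy above the reactant at its lowest located minimum at ωB97M-V/def2-TZVP//B3LYP-D3(BJ)/def2-SVP in the gas phase.

Now up the ladder of energy kinds, one switch at a time. Zero-point energy gives a 4.3 kcal/mol barrier in electronic energy with zero-point energy above the reactant at its lowest located minimum at ωB97M-V/def2-TZVP//B3LYP-D3(BJ)/def2-SVP in the gas phase. The enthalpy of activation is the difference in enthalpy between the transition state and the reactant: electronic energy plus zero-point and thermal energy, plus the pressure-volume term. On that footing the step has a 3.8 kcal/mol barrier in enthalpy above the reactant at its lowest located minimum at ωB97M-V/def2-TZVP//B3LYP-D3(BJ)/def2-SVP in the gas phase. Free energy brings a 4.0 kcal/mol barrier in free energy (harmonic, 1 atm) above the reactant at its lowest located minimum at ωB97M-V/def2-TZVP//B3LYP-D3(BJ)/def2-SVP in the gas phase. With the low modes treated differently, the computed figure is a 4.4 kcal/mol barrier in free energy (low modes after Grimme, 1 atm) above the reactant at its lowest located minimum at ωB97M-V/def2-TZVP//B3LYP-D3(BJ)/def2-SVP in the gas phase. The standard state is the last switch, and it gives a 4.4 kcal/mol barrier in free energy (low modes after Grimme, 1 M) above the reactant at its lowest located minimum at ωB97M-V/def2-TZVP//B3LYP-D3(BJ)/def2-SVP in the gas phase.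

Next the structures stay put and only the method changes. Keeping the structures of the saddle point and of the minima on both sides as B3LYP-D3(BJ)/def2-SVP gave them, the barrier in electronic energy above the reactant at its lowest located minimum in the gas phase is 5.5 kcal/mol at B3LYP-D3(BJ)/def2-SVP, 4.6 kcal/mol at B3LYP-D3(BJ)/6-31G(d), 5.6 kcal/mol at B3LYP-D3(BJ)/def2-TZVP, 5.7 kcal/mol at PBE0-D3(BJ)/def2-TZVP and 4.7 kcal/mol at ωB97M-V/def2-TZVP. Now each of these against the geometry's own method, one at a time. Going from B3LYP-D3(BJ)/def2-SVP to B3LYP-D3(BJ)/6-31G(d)//B3LYP-D3(BJ)/def2-SVP, in electronic energy in the gas phase, moves the barrier, counted from the reactant at its lowest located minimum, by 0.9 kcal/mol: the two values count as about the same. Going from B3LYP-D3(BJ)/def2-SVP to B3LYP-D3(BJ)/def2-TZVP//B3LYP-D3(BJ)/def2-SVP, in electronic energy in the gas phase, moves the barrier, counted from the reactant at its lowest located minimum, by 0.1 kcal/mol: the two values count as about the same. Going from B3LYP-D3(BJ)/def2-SVP to PBE0-D3(BJ)/def2-TZVP//B3LYP-D3(BJ)/def2-SVP, in electronic energy in the gas phase, moves the barrier, counted from the reactant at its lowest located minimum, by 0.2 kcal/mol: the two values count as about the same.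

Solvent comes last, one solvent at a time. The barrier, counted from the reactant at its lowest located minimum, rises by 1.2 kcal/mol on the way from the gas phase into a conductor-like polarizable continuum model of acetonitrile, at B3LYP-D3(BJ)/def2-SVP, in electronic energy. Now the other solvent. The barrier, counted from the reactant at its lowest located minimum, moves by 0.7 kcal/mol on the way from the gas phase into a conductor-like polarizable continuum model of toluene, at B3LYP-D3(BJ)/def2-SVP, in electronic energy: the two values count as about the same.

That leaves the far side of the saddle point, the finished ring. The step ends with a -51.4 kcal/mol reaction energy in electronic energy between the minima at the two ends of the path at B3LYP-D3(BJ)/def2-SVP in the gas phase. The calculation also gives a -59.0 kcal/mol reaction energy in electronic energy between the minima at the two ends of the path at ωB97M-V/def2-TZVP//B3LYP-D3(BJ)/def2-SVP in the gas phase.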